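Look at what flanks the reacting atoms in `C1C[C:5](=[O+:2][O-:7])C1.Fc1ccc(C[SH:1])cc1>>Fc1ccc(C[S:1][C:5]2([O:2][OH:7])CCC2)cc1`: C5 has two methylene groups of its ring beside it, and S1 has a benzylic methylene group. The step drawn here, read from left to right, is an addition of the S-H bond of a single thiol molecule across a carbonyl oxide, computed in the gas phase.

The carbonyl oxide `[O-:7][O+:2]=[C:5]1CCC1` is built on a ring of four carbon atoms. One of those carbons, C5, is drawn with a double bond to O2, and O2 carries O7 by a single bond. The formal charges stand on this pair of oxygens: plus on O2, minus on O7, with the molecule neutral overall. The thiol `Fc1ccc(C[SH:1])cc1` has a benzene ring with fluorine at the position opposite the methylene group, and S1 sits on that methylene group with H1 as its other partner. The right side is one molecule, `[OH:7][O:2][C:5]1([S:1]Cc2ccc(F)cc2)CCC1`, with no formal charges. Two bonds are new there: C5-S1 and O7-H1. One is gone: S1-H1. H1 passes from S1 to O7, the terminal oxygen. C5-O2 drops to a single bond. C5 now has four single bonds, and S1 and O2 stand side by side on that one carbon. S1 is now a thioether sulfur. O2 and O7 form a hydroperoxy group, with H1 at its end.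

All energies are electronic energies in the gas phase; the geometries come from B3LYP-D3(BJ)/def2-SVP and stay the same at both levels; a reaction energy is the difference between the separate, relaxed molecules of the two sides. The reaction energy of this step is -40.5 kcal/mol at B3LYP/def2-SVP, -50.3 kcal/mol at B3LYP-D3(BJ)/def2-SVP; the shift is -9.8 kcal/mol. For this class (92 counted steps), the median shift is -8.5 kcal/mol, with eight of ten between -9.9 kcal/mol and -7.4 kcal/mol; this step, one of those counted, lies inside that span. For a further step of this class, its reaction energy at B3LYP/def2-SVP less 8.5 kcal/mol stands for the one at B3LYP-D3(BJ)/def2-SVP, allowing 1.4 kcal/mol (how far that span reaches from its median); it is the shift's spread that the margin measures: how near either level comes to the true value is another matter. Worked on this step, -40.5 kcal/mol less 8.5 kcal/mol makes -49.0 kcal/mol, against -50.3 kcal/mol at B3LYP-D3(BJ)/def2-SVP; the difference, 1.3 kcal/mol, is inside the margin; without the median shift the two values lie 9.8 kcal/mol apart.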